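In `N[C:5](=[CH2:7])[C:8](N)=[CH2:9]>>N[C:5]1=[C:8](N)[CH2:9][CH2:7]1` the bond to form is C9-C7, and the bonds that change order are C5-C7, C8-C9 and C8-C5. The bonds that change in this step: a carbon-carbon bond forms, a carbon-carbon single bond becomes a double bond and two carbon-carbon double bonds become single bonds; the members of its class, steps that start from one molecule, drawn from a public data set and recomputed here, share this pattern. The sorting looks at the changing bonds and at which of them share an atom, at nothing beyond in the molecule; the members hold up to 10 non-hydrogen atoms. The reactant is an open-chain diene of four carbons, with the chain running C7, C5, C8, C9. C5-C7 and C8-C9 are its two double bonds, and the single bond C5-C8 joins them. Each inner carbon, C5 and C8, bears an amino group through its nitrogen. Each outer carbon, C7 and C9, is a methylene end with two hydrogens and no further group. These two methylene ends are the atoms that must meet: they share no bond in the reactant, and the new bond C9-C7 joins them. C5-C7 drops to a single bond, C8-C9 drops to a single bond, and C8-C5 rises to a double bond. At the saddle point the reacting atoms C5, C7, C8 and C9 form a ring of four atoms. The product is a cyclobutene: its new ring has the double bond between C5 and C8, each of these carbons bearing its amino group, and the two methylene carbons are now neighbours in the ring. On geometries from B3LYP-D3(BJ)/def2-SVP throughout: electronic energies in the gas phase, with barriers from the minimum at the reactant end of the path. 43.3 kcal/mol at B3LYP/def2-SVP, 43.6 kcal/mol at B3LYP-D3(BJ)/def2-SVP: this step's barrier moves by +0.3 kcal/mol between the two. The 388 steps of its class computed alike show -0.5 kcal/mol in the median for that change, eight of ten between -1.2 kcal/mol and +0.1 kcal/mol: this step lies over the upper end of that span. From B3LYP/def2-SVP to B3LYP-D3(BJ)/def2-SVP the class hardly moves in the median, by -0.5 kcal/mol; a next step of this class computed alike is best given the allowance: 0.7 kcal/mol around its barrier at B3LYP/def2-SVP with the median added, which held for eight of ten or more of the counted steps. Taken as it is, this step's barrier at B3LYP/def2-SVP misses the one at B3LYP-D3(BJ)/def2-SVP by 0.3 kcal/mol; the class's median added gives a sum of 42.8 kcal/mol, 0.8 kcal/mol away: outside the allowance; here the barrier at B3LYP/def2-SVP taken as it is lies nearer than the sum. This step belongs to the 388 steps counted.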